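`COc1cccc(-c2ccc[c:2]([N:4]=[N+:6]=[N-:9])[n:3]2)c1`

The bond I have to make here is N3-N9, and going by the drawing no bond has to be broken outright: `COc1cccc(-c2ccc[c:2]([N:4]=[N+:6]=[N-:9])[n:3]2)c1>>COc1cccc(-c2ccc[c:2]3[n:4][n:6][n:9][n:3]23)c1`. The step drawn here, read from left to right, is an azide-tetrazole ring closure.

Take the left side as any synthetic chemist would. There is a pyridine ring in which the ring nitrogen N3 is bonded to C2. C2 carries the azide chain, N4, then N6, then N9, and N9 is the end atom of that chain. As drawn, N6 carries a plus charge and N9 a minus charge. The methoxyphenyl group stands on the other carbon next to N3, and none of its atoms is labelled as reacting.

On the right side the charges are gone. The product has a five-membered ring of four nitrogens and one carbon, fused to the six-membered ring. N3-N9 is the bond that closes it. C2-N4 is drawn single on the left and N6-N9 double; on the right both are bonds of the new ring. N4 stays bonded to C2 and to N6 on both sides, and N6 stays bonded to N9, so the chain keeps all its atoms. Nothing leaves and nothing comes in: left and right have the same atoms.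

Anyone with this azide on the shelf has a few plain questions about the step. What shape does the path have? The path has a single stage.

Two conventions hold for all the numbers. Energies are given in electronic energy at B3LYP-D3(BJ)/def2-SVP in the gas phase, unless something else is named, and a barrier is counted from the minimum at the reactant end of the path. By bond order is meant the Wiberg bond order in the IAO basis, by charge the IAO charge.

The bond to watch is N3-N9, between the ring nitrogen N3 and the azide nitrogen N9. 24% into the stretch of the path in which the bonds change, the electronic energy at B3LYP-D3(BJ)/def2-SVP in the gas phase stands at 18.4 kcal/mol above the minimum at the reactant end of the path; N3-N9 is 2.23 Å long (bond order 0.22).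

Where does the transition state lie? The transition state comes at 49% of the stretch of the path in which the bonds change. Judged by how far the bond changes have come, the transition state is early.

How high is the barrier? The calculation finds a barrier of 20.6 kcal/mol in electronic energy above the minimum at the reactant end of the path at B3LYP-D3(BJ)/def2-SVP in the gas phase. Beside it stands a barrier of 19.6 kcal/mol in electronic energy above the minimum at the reactant end of the path at ωB97M-V/def2-TZVP//B3LYP-D3(BJ)/def2-SVP in the gas phase.

The atoms to look at next are again N3 and N9. 50% into the stretch of the path in which the bonds change, the electronic energy at B3LYP-D3(BJ)/def2-SVP in the gas phase stands at 20.5 kcal/mol above the minimum at the reactant end of the path; N3-N9 is 1.96 Å long (bond order 0.48).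

The point at 50% of that stretch is not the path's end: its energy stands 17.6 kcal/mol above the minimum at the product end of the path. The calculation gives a reaction energy of 2.9 kcal/mol in electronic energy between the minima at the two ends of the path at B3LYP-D3(BJ)/def2-SVP in the gas phase. With the geometries unchanged, a better level, ωB97M-V/def2-TZVP, gives this step a reaction energy of -3.2 kcal/mol. In electronic energy the step is therefore downhill, not uphill.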